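`C[O:4][C:7]1(O)C[N:6]=[C:9]1N`

In the four-membered ring of the reactant, C7 carries a methoxy group through O4 and also a hydroxyl group, while its neighbour C9 carries an amino group and the double bond to N6: `C[O:4][C:7]1(O)C[N:6]=[C:9]1N>>C[O:4][C:9]1(N)[N:6]2C[C:7]21O`. The steps of one class all share one pattern of changing bonds between the same elements; in this step a carbon-nitrogen bond forms, a carbon-oxygen bond forms, a carbon-oxygen bond breaks and a carbon-nitrogen double bond becomes a single bond; the members are steps that start from one molecule, taken from a public data set and computed anew. In the steps of one class the same bonds change and the same ones share an atom; the members have at most 9 non-hydrogen atoms.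

The reactant is a neutral molecule with two functional centres side by side. C7, with two oxygens on one carbon, is a hemiketal centre; C9, with N6 and the amino nitrogen, is the carbon of a cyclic amidine. A methylene group links C7 to N6 on the other side of the ring, which places C7 and N6 diagonally opposite each other. C7-O4 breaks, and the methoxy oxygen passes to the adjacent ring carbon as C9-O4 forms. C7-N6 forms across the ring, and C9-N6 drops to a single bond. At the saddle point the reacting atoms C7, O4, C9 and N6 form a ring of four atoms. The product `C[O:4][C:9]1(N)[N:6]2C[C:7]21O` is a bicycle of two three-membered rings that share the new C7-N6 bond: N6 is now an amine nitrogen with three single bonds, C9 bears the methoxy and amino groups on one carbon, and C7 bears the hydroxyl group as its one oxygen.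

The geometries come from B3LYP-D3(BJ)/def2-SVP; the barriers, electronic energies in the gas phase, count from the minimum at the reactant end of the path. Between B3LYP-D3(BJ)/def2-SVP and ωB97M-V/def2-TZVP this step's barrier moves by +4.0 kcal/mol: from 66.9 kcal/mol to 70.9 kcal/mol. Over 74 steps of the class, computed alike, that change has a median of +0.9 kcal/mol; its middle eight tenths run from -3.3 kcal/mol to +3.1 kcal/mol: this step lies over the upper end of that span. The class's median move, +0.9 kcal/mol, is smaller than the allowance, so it is the allowance that counts; take the barrier at B3LYP-D3(BJ)/def2-SVP of a next step computed alike and add the median of its class; the barrier at ωB97M-V/def2-TZVP should lie within 4.2 kcal/mol of that: of the steps counted, eight of ten or more bear that out. For this step the sum of 66.9 kcal/mol and the median is 67.8 kcal/mol; the barrier at ωB97M-V/def2-TZVP is 70.9 kcal/mol, 3.1 kcal/mol away, within the allowance; without the median the distance is 4.0 kcal/mol; the allowance is the greater distance from the median to an end of the span, so a step past the end nearer the median may still lie within it. This step is itself among the 74 steps counted.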